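`CCC[C:6]1=[C:8](Cl)[CH2:7][C:3](=[O:9])[CH2:4]1`

We have two bonds to break, C7-C3 and C4-C3, and the step on the board is `CCC[C:6]1=[C:8](Cl)[CH2:7][C:3](=[O:9])[CH2:4]1>>CCC[C:6]([C:8](Cl)=[CH2:7])=[CH2:4].[C-:3]#[O+:9]`. Both bonds end at C3, the carbonyl carbon of the five-membered ring in `CCC[C:6]1=[C:8](Cl)[CH2:7][C:3](=[O:9])[CH2:4]1`, and C3 leaves with O9 as `[C-]#[O+]`. That leaves the chain of C7, C8, C6 and C4. While C3-O9 rises to a triple bond, C7-C8 rises to a double bond, C6-C4 rises to a double bond, and C8-C6 drops to a single bond, which gives us `[CH2:7]=[C:8](Cl)[C:6](=[CH2:4])CCC`, with the chlorine still on C8 and the propyl group still on C6. As drawn, from left to right, this step is a cheletropic loss of carbon monoxide from a cyclic ketone to a diene.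

The saddle point and the minima on both sides are optimised at B3LYP-D3(BJ)/def2-SVP, and every other level here is a single point on those geometries. How high does that saddle point stand over `CCCC1=C(Cl)CC(=O)C1`? How far apart do the levels put that number? And what does it take to reach the separated products?

What follows is electronic energy at B3LYP-D3(BJ)/def2-SVP in the gas phase wherever nothing else is named, with each barrier counted from the reactant at its lowest located minimum. For this saddle point the calculation gives a barrier in electronic energy above the reactant at its lowest located minimum at B3LYP-D3(BJ)/def2-SVP in the gas phase that comes to 55.8 kcal/mol. The same structures, recomputed, carry a barrier in electronic energy above the reactant at its lowest located minimum at M06-2X/6-31G(d)//B3LYP-D3(BJ)/def2-SVP in the gas phase that comes to 57.5 kcal/mol. Next on the board we write a barrier in electronic energy above the reactant at its lowest located minimum at M06-2X/def2-TZVP//B3LYP-D3(BJ)/def2-SVP in the gas phase that comes to 55.9 kcal/mol. Another line holds a barrier in electronic energy above the reactant at its lowest located minimum at PBE0-D3(BJ)/def2-SVP//B3LYP-D3(BJ)/def2-SVP in the gas phase that comes to 63.2 kcal/mol. We add a barrier in electronic energy above the reactant at its lowest located minimum at ωB97M-V/def2-TZVP//B3LYP-D3(BJ)/def2-SVP in the gas phase that comes to 58.1 kcal/mol. The list closes with a barrier in electronic energy above the reactant at its lowest located minimum at ωB97X-D/def2-TZVP//B3LYP-D3(BJ)/def2-SVP in the gas phase that comes to 61.0 kcal/mol.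

Now the product side of the step, with `C=C(Cl)C(=C)CCC` and `[C-]#[O+]` apart. Here we start from a reaction energy of 32.8 kcal/mol in electronic energy between the separate, relaxed molecules of the two sides at B3LYP-D3(BJ)/def2-SVP in the gas phase. Single points on those minima bring a reaction energy of 31.0 kcal/mol in electronic energy between the separate, relaxed molecules of the two sides at M06-2X/6-31G(d)//B3LYP-D3(BJ)/def2-SVP in the gas phase and a reaction energy of 25.9 kcal/mol in electronic energy between the separate, relaxed molecules of the two sides at M06-2X/def2-TZVP//B3LYP-D3(BJ)/def2-SVP in the gas phase. Next stand a reaction energy of 43.4 kcal/mol in electronic energy between the separate, relaxed molecules of the two sides at PBE0-D3(BJ)/def2-SVP//B3LYP-D3(BJ)/def2-SVP in the gas phase and a reaction energy of 27.5 kcal/mol in electronic energy between the separate, relaxed molecules of the two sides at ωB97M-V/def2-TZVP//B3LYP-D3(BJ)/def2-SVP in the gas phase. The remaining line on the board is a reaction energy of 30.9 kcal/mol in electronic energy between the separate, relaxed molecules of the two sides at ωB97X-D/def2-TZVP//B3LYP-D3(BJ)/def2-SVP in the gas phase.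

We go back to the saddle point and set each single-point barrier beside the one from the level of the geometry, taking the levels in the same order as before. We begin with M06-2X/6-31G(d) and M06-2X/def2-TZVP. Set against B3LYP-D3(BJ)/def2-SVP, M06-2X/6-31G(d)//B3LYP-D3(BJ)/def2-SVP raises the barrier, counted from the reactant at its lowest located minimum, by 1.7 kcal/mol, both in electronic energy in the gas phase. Set against B3LYP-D3(BJ)/def2-SVP, M06-2X/def2-TZVP//B3LYP-D3(BJ)/def2-SVP moves the barrier, counted from the reactant at its lowest located minimum, by 0.1 kcal/mol, which counts as about the same, both in electronic energy in the gas phase. Then comes PBE0-D3(BJ)/def2-SVP. Set against B3LYP-D3(BJ)/def2-SVP, PBE0-D3(BJ)/def2-SVP//B3LYP-D3(BJ)/def2-SVP raises the barrier, counted from the reactant at its lowest located minimum, by 7.4 kcal/mol, both in electronic energy in the gas phase. Two levels remain on the board, ωB97M-V/def2-TZVP and ωB97X-D/def2-TZVP. Set against B3LYP-D3(BJ)/def2-SVP, ωB97M-V/def2-TZVP//B3LYP-D3(BJ)/def2-SVP raises the barrier, counted from the reactant at its lowest located minimum, by 2.3 kcal/mol, both in electronic energy in the gas phase. Set against B3LYP-D3(BJ)/def2-SVP, ωB97X-D/def2-TZVP//B3LYP-D3(BJ)/def2-SVP raises the barrier, counted from the reactant at its lowest located minimum, by 5.1 kcal/mol, both in electronic energy in the gas phase.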